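`FC(F)(F)C[C:4](=[O:5])[CH2:8][SiH3:7]`

A silyl group sits on C8 of `FC(F)(F)C[C:4](=[O:5])[CH2:8][SiH3:7]`, a methylene carbon joined directly to the carbonyl carbon C4. O5 is the carbonyl oxygen on C4, and on the other side of C4 stands a second methylene group that carries the trifluoromethyl group. Si7 bears three hydrogens and no other substituent. The step as drawn is `FC(F)(F)C[C:4](=[O:5])[CH2:8][SiH3:7]>>FC(F)(F)C[C:4]([O:5][SiH3:7])=[CH2:8]`. The step drawn here, read from left to right, is a 1,3-shift of a silyl group from carbon to oxygen. Si7-C8 breaks and Si7-O5 forms, while C8-C4 rises to a double bond and C4-O5 drops to a single bond.

From the structures one would expect a single migration of Si7, with the silicon bound to C8 and O5 at once in a cyclic transition state. The forecaster reasoned that silicon would tolerate such expanded coordination well. It concluded that the oxygen lone pair should start to bind Si7 early, with Si7-O5 running ahead of Si7-C8 along the path. The forecaster judged that cyclic silyl shifts of this sort should be slow at room temperature without catalysis. It reasoned that the inductive pull of the trifluoromethyl group should make O5 somewhat less electron-rich and raise the barrier slightly. The forecaster inferred its barrier estimate from these two points. The forecaster reasoned that an exothermic step with a concerted bonding change should put the transition state roughly midway. The path was expected to pass through a single stage, with no intermediate or hidden shoulder.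

For the path itself, energies are given in electronic energy at B3LYP-D3(BJ)/def2-SVP in the gas phase, unless something else is named, and a barrier is counted from the minimum at the reactant end of the path. Throughout, the bond orders are of Wiberg's kind, in the IAO basis. Take the two contacts of Si7: 49% into the stretch of the path in which the bonds change, the electronic energy at B3LYP-D3(BJ)/def2-SVP in the gas phase stands at 29.6 kcal/mol above the minimum at the reactant end of the path; Si7-O5 is 2.02 Å long (bond order 0.31), Si7-C8 is 2.15 Å long (0.59). Where does the transition state lie? The transition state comes at 60% of the stretch of the path in which the bonds change. The blind forecast that the transition state would be central holds: judged by how far the bond changes have come at the transition state, 55% on average (under 40% early, over 60% late), the transition state is central; the per cent of the stretch says where it lies on the way, which is another measure. The climb to this transition state has two figures, a barrier in electronic energy above the minimum at the reactant end of the path at ωB97M-V/def2-TZVP//B3LYP-D3(BJ)/def2-SVP in the gas phase that comes to 28.0 kcal/mol and a barrier in electronic energy above the minimum at the reactant end of the path at B3LYP-D3(BJ)/def2-SVP in the gas phase that comes to 32.3 kcal/mol. The blind forecast of 29.0 kcal/mol for the barrier in electronic energy above the minimum at the reactant end of the path at B3LYP-D3(BJ)/def2-SVP in the gas phase lies 3.3 kcal/mol under the calculated value.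

Do Si7-O5 and Si7-C8 change together or one after the other? Si7-O5 is half changed at 57% of the stretch of the path in which the bonds change, and Si7-C8 is half changed at 58% of that stretch. At the transition state, Si7-C8 and Si7-O5 are about equally far along. On the sequence, the blind forecast that Si7-O5 would change before Si7-C8 along the path stays open: the calculation does not settle it. For the overall course of the path, the forecast that the path would run in one stage holds: the path runs in one stage.

Past the transition state, Si7 is again the atom to look at: 76% into the stretch of the path in which the bonds change, the electronic energy at B3LYP-D3(BJ)/def2-SVP in the gas phase stands at 26.6 kcal/mol above the minimum at the reactant end of the path; Si7-O5 is 1.84 Å long (bond order 0.61), Si7-C8 is 2.42 Å long (0.17). At 76% of that stretch the path is not yet at its end: the energy there lies 32.3 kcal/mol above the minimum at the product end of the path. The calculation gives a reaction energy of -5.7 kcal/mol in electronic energy between the minima at the two ends of the path at B3LYP-D3(BJ)/def2-SVP in the gas phase.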